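`C[C:5](C)=[N+:6](C1CC1)[BH3-:2]`

I begin with what stays the same in both reactions. A boron, B2, sits on a nitrogen, N6. That nitrogen is double-bonded to C5, and C5 carries two methyl groups. B2 holds three hydrogens, and one of them is H2. B2 bears the negative formal charge, N6 the positive one.

I write the cyclopropyl case out: `C[C:5](C)=[N+:6](C1CC1)[BH3-:2]>>C[CH:5](C)[N:6](C1CC1)[BH2:2]`. I read it step by step. H2 leaves B2 and lands on C5. H2-C5 forms and B2-H2 breaks, in the same step. C5-N6 drops to a single bond. Both formal charges are gone in the product.

Now the one change. The cyclopropyl member has a three-membered ring on the nitrogen. The other partner is `[BH3-:2][N+:6](=[C:5](C)C)c1cccc(Cl)c1`, with a 3-chlorophenyl group in that place. The varied group stands on N6. N6 is bonded to both C5 and B2, the atoms that gain and lose H2. So the change sits right next to both reacting centres.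

I have three questions. What happens to the barrier? How far has H2 moved toward C5 at each transition state? Where does each step end?

I need a footing for energies. The setting, unless another is named: electronic energy, ωB97M-V/def2-TZVP//B3LYP-D3(BJ)/def2-SVP, the gas phase; a barrier is measured from the reactant at its lowest located minimum. In the calculation, from the cyclopropyl member to the 3-chlorophenyl member the barrier in electronic energy above the reactant at its lowest located minimum at ωB97M-V/def2-TZVP//B3LYP-D3(BJ)/def2-SVP in the gas phase goes up by 1.4 kcal/mol, from 23.8 kcal/mol to 25.2 kcal/mol.

Now each transition state. Bond orders are Wiberg bond orders in the IAO basis, at B3LYP-D3(BJ)/def2-SVP. I go to C5, the neighbour of N6 and the atom that receives H2. H2-C5 at the transition state of the 3-chlorophenyl member, 1.97 Å, is longer than that bond at the transition state of the cyclopropyl member, 1.90 Å. Then I turn to B2-H2, the bond that breaks, and to the progress of both bonds. The two members are about the same in the B2-H2 distance, the share of its change in bond order that H2-C5 has made and the share of its change in bond order that B2-H2 has made, all at the transition state. Where do the two saddle points stand on their paths? The transition state is early in both members.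

Now the far end of the step, with the product in view. As computed, the reaction energy in electronic energy between the reactant and the product, each at its lowest located minimum at ωB97M-V/def2-TZVP//B3LYP-D3(BJ)/def2-SVP in the gas phase for the cyclopropyl member, -24.0 kcal/mol, and that for the 3-chlorophenyl member, -24.6 kcal/mol, are about the same.

Does the H2-C5 distance at the transition state go with the barrier in this pair?

In this pair the lower barrier in electronic energy above the reactant at its lowest located minimum at ωB97M-V/def2-TZVP//B3LYP-D3(BJ)/def2-SVP in the gas phase goes with the shorter H2-C5 distance at the transition state.

I check one more pair of numbers. By the calculation, the barrier in electronic energy above the reactant at its lowest located minimum at B3LYP-D3(BJ)/def2-SVP in the gas phase for the cyclopropyl member, 25.4 kcal/mol, and that for the 3-chlorophenyl member, 25.2 kcal/mol, are about the same.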